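`c1c2c([nH]c3c4c[n:4]c5ccccc5c4c4C(=O)NC(c4c32)=O)ccc1.[CH3:7][Br:5]`

The forecaster's opening thought went to the ring nitrogen N4 and the methyl carbon C7. The reaction as drawn is `c1c2c([nH]c3c4c[n:4]c5ccccc5c4c4C(=O)NC(c4c32)=O)ccc1.[CH3:7][Br:5]>>c1ccc2[nH]c3c(c2c1)c1C(=O)NC(c1c1c2ccccc2[n+:4](cc31)[CH3:7])=O.[Br-:5]`. The step is a displacement of halide from an alkyl halide by a pyridine-type ring nitrogen. On the left stand two neutral molecules, the substrate and the bromomethane. On the right N4 bears C7 and a formal positive charge, and bromide stands alone as the anion. N4-C7 forms and C7-Br5 breaks.

The forecaster reasoned that N4 would attack C7 from the back with its lone pair. It thought that this lone pair would remain available, lying in the plane and outside the pi system. The forecaster expected the imide group to draw electron density away and to make N4 a somewhat weaker nucleophile than a simple pyridine. It also reasoned that the extended, polarisable framework and the indole-type ring should spread the developing positive charge. It thought that the departing bromide might pick up weak contacts from ring hydrogens near N4. The forecaster judged that these effects would roughly cancel, and that the barrier should sit close to that of a simple azine with the same halide. The forecaster reasoned that charge separation should be costly for two neutral partners, and that the transition state should come late. It expected C7-Br5 to be well stretched there. It expected N4-C7 to be fairly short, though clearly longer than the final bond.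

How high does the barrier lie? OrbMol v2 (a neural network potential) supplied both geometries and energies. The scale is gas-phase electronic energy, from the complex of both partners, unless noted. For the step drawn, the computation gives a 30.8 kcal/mol barrier. The blind forecast of 25.0 kcal/mol for the barrier lay 5.8 kcal/mol too low. One starting conformer lies behind the barrier.

Next comes the picture at the saddle point. Wiberg bond orders and charges stem from GFN2-xTB. The transition state carries N4-C7 with a bond order of 0.46 in the transition state and C7-Br5 with a bond order of 0.46. Across the three reacting atoms the optimised structure shows an angle N4-C7-Br5 of 178° at the saddle point. As for the two partners, the substrate has given up charge at the saddle point, and the bromomethane has taken up charge at the transition state.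

Now the two lengths. The product side has N4-C7 at 1.49 Å at the end of the path, and the saddle point shows N4-C7 of length 1.90 Å at the saddle. The guess of 2.02 Å for N4-C7 was 0.12 Å too long. The other bond is C7-Br5. The reactant side has C7-Br5 of length 1.94 Å at the reactant end, and the computed saddle point has a C7-Br5 length of 2.50 Å at the saddle point. The forecast of 2.50 Å for C7-Br5 proved right to the printed digit. The potential was built to copy ωB97M-V/def2-TZVPD.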